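`Brc1ccc(/[CH:4]=[CH:1]/[CH2:7][B:9]2OCCO2)cc1>>Brc1ccc([C@H:4]([CH:1]=[CH2:7])[B:9]2OCCO2)cc1`

`C[Si](C)(C)O/[CH:4]=[CH:1]/[CH2:7][B:9]1OCCO1>>C[Si](C)(C)O[C@H:4]([CH:1]=[CH2:7])[B:9]1OCCO1`

The two reactions drawn here belong to one class: read from left to right, each is a 1,3-borotropic shift of an allylboron compound.

The single change between the two structures is the group on C4. The 4-bromophenyl member carries a benzene ring there, with a bromine on the ring carbon opposite the point of attachment, and the trimethylsiloxy member carries an oxygen bonded to a silicon that holds three methyl groups. The rest of the two reactants is drawn alike. A three-carbon chain runs from C4 through C1 to C7, with a double bond, drawn trans, between C4 and C1. C7 is a methylene carbon bonded to the boron B9. The boron belongs to a five-membered ring, made up of the boron, two oxygens and two methylene carbons.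

In both reactions, B9-C7 breaks and B9-C4 forms. C1-C4 drops to a single bond, and C7-C1 rises to a double bond. The changed group therefore stands on a reacting atom: C4 is the carbon that takes the new bond to boron. Each product ends in a vinyl group, with C7 as its methylene end, joined through C1 to C4. In each product C4 holds four different groups: a hydrogen, the boron ring, the vinyl group and the changed group.

Gaps of 1.0 kcal/mol or less are left uncalled; a barrier means, for both members, the height above the reactant at its lowest located minimum; all barriers here come from one level, B3LYP-D3(BJ)/def2-SVP, in the gas phase; both kinds of energy rest on the geometries computed at B3LYP-D3(BJ)/def2-SVP, and the harmonic frequencies are computed there too; for the free energies every molecule counts as an ideal gas at 1 atm and 298.15 K.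

The barriers in electronic energy are 42.0 kcal/mol for the 4-bromophenyl member and 44.6 kcal/mol for the trimethylsiloxy member: the two lie 2.6 kcal/mol apart, and the 4-bromophenyl member has the lower barrier.

In free energy, the 4-bromophenyl member has a barrier of 44.1 kcal/mol and the trimethylsiloxy member one of 47.1 kcal/mol, a gap of 3.0 kcal/mol with the 4-bromophenyl member as the lower.

From electronic energy to free energy the 4-bromophenyl member's barrier moves by +2.1 kcal/mol and the trimethylsiloxy member's by +2.5 kcal/mol; the gap between the two, counted as the trimethylsiloxy member's barrier less the 4-bromophenyl member's, changes from +2.6 kcal/mol to +3.0 kcal/mol, by 0.4 kcal/mol.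

Taking the counted pairs of the class together, 90 pairs of 91 reactions, the same change of the kind of energy moves a barrier by 2.5 kcal/mol in the median and a pair's gap by 0.6 kcal/mol, sizes without sign; eight of ten gaps move by 1.0 kcal/mol or less; counted over the 56 pairs whose gap is called in electronic energy: the same order in free energy in 52, the other order in none, too close to call in 4; the count holds this pair too.

Should a further pair of this class come up, the gap in free energy is usually found within 1.0 kcal/mol of the gap in electronic energy; against a gap's 0.6 kcal/mol, a barrier's own median move is 2.5 kcal/mol: twice as much or more; what is counted is how the change of the kind of energy carries through a pair, not the error of the harmonic treatment.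

With 0.4 kcal/mol, the move of this pair's gap lies within the 1.0 kcal/mol that eight of ten keep; the order of the two holds, with the 4-bromophenyl member the lower in electronic energy as in free energy.

How often such an estimate holds was counted on some computed cases of the class; for further cases it may hold less often.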